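`COC(=O)[C:1]1=[C:6]([N+](=O)[O-])[CH2:5][N:2]=[N:3][CH2:8]1`

Start with the groups on the ring. C1 carries the methyl ester group, C6 carries the nitro group, and these two carbons share the one carbon-carbon double bond of the ring. Next to them stand two methylene carbons: C5 is bonded to C6, and C8 is bonded to C1. Each methylene carbon is also bonded to one nitrogen, N2 on C5 and N3 on C8, and the two nitrogens are joined by a double bond. The step as drawn is `COC(=O)[C:1]1=[C:6]([N+](=O)[O-])[CH2:5][N:2]=[N:3][CH2:8]1>>COC(=O)[C:1]([C:6]([N+](=O)[O-])=[CH2:5])=[CH2:8].[N:2]#[N:3]`. Counting round the ring gives six atoms: C1, C6, C5, N2, N3 and C8. The carbon-carbon double bond and the nitrogen-nitrogen double bond stand on opposite sides of this ring, with a methylene carbon between them on each side.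

Now take a pencil and go round the ring. C5-N2 breaks and C8-N3 breaks in the same step, and the two nitrogens leave as a nitrogen molecule. Both of the ring's links to nitrogen are gone, so what remains is an open chain of four carbons, with a methylene end at each terminus. This product is a diene, with the nitro group and the ester group on its two inner carbons. Both groups stay on the carbons that carried them in the ring, and so do the hydrogens on C5 and C8. How high is the barrier for this loss of nitrogen?

Each number in a solvent rests on single points at the gas-phase geometries, in electronic energy at B3LYP-D3(BJ)/def2-SVP, and is set against the gas phase; the barrier is counted from the minimum at the reactant end of the path; up to 0.5 kcal/mol counts as about the same. For the loss of nitrogen from the ring, the calculation finds a barrier of 9.2 kcal/mol in the gas phase. For acetonitrile, the conductor-like model raises the barrier by 1.3 kcal/mol; SMD raises it by 2.3 kcal/mol. For toluene, the conductor-like model raises the barrier by 0.8 kcal/mol; SMD raises it by 1.4 kcal/mol. In the conductor-like model the barrier comes out about the same in acetonitrile and in toluene: 0.5 kcal/mol apart. By charge is meant the IAO charge. The labelled atoms are the ring atoms of the reactant as drawn, C1, C6, C5, N2, N3 and C8: C5-N2 and C8-N3 break, C5-C6 and C1-C8 rise to a double bond, N3-N2 rises to a triple bond, and C6-C1 drops to a single bond. At the transition state the labelled atoms bear about as much charge, signs aside, as at the reactant end of the path. In every 100 steps computed alike whose labelled atoms bear about as much charge, signs aside, at the transition state, acetonitrile in the conductor-like model lowers the barrier in 51, raises it in 16 and leaves it about the same in 33: this step belongs to the 16 with the higher barrier; in SMD acetonitrile raises this step's barrier.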